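The groups on and next to the reacting atoms can be read straight from the drawing: `C[N:1]=[N+:3]=[N-:2].CC/[CH:8]=[CH:7]/C=O>>CC[C@@H:8]1[N:2]=[N:3][N:1](C)[C@H:7]1C=O`. The step drawn here, read from left to right, is a 1,3-dipolar cycloaddition of an azide to an alkene. The azide is methyl azide, a chain of three nitrogens with a methyl group on N1, N3 in the middle carrying the formal positive charge, and N2 at the free end carrying the formal negative charge. The other molecule is an aldehyde of five carbons with a carbon-carbon double bond between C7 and C8, and each of these two carbons carries one hydrogen. C7 bears the aldehyde group, whose carbonyl carbon is joined straight to it. C8 bears an ethyl group. These two groups stand trans across the double bond as drawn. Two bonds form, N1-C7 and N2-C8. C7-C8 drops to a single bond. N1-N3 drops to a single bond as well. The product is a five-membered ring closed through N1, N3, N2, C8 and C7, with no formal charges, and C7 and C8 are each drawn as a stereocentre. The structures are the gas-phase ones throughout, and a solvent model is laid on them in single-point calculations; a barrier is counted from the separated molecules; the barriers told here are electronic energies, all at B3LYP-D3(BJ)/def2-SVP. For this step the calculation gives a barrier of 15.9 kcal/mol in a conductor-like polarizable continuum model of acetonitrile and of 14.7 kcal/mol in the SMD (solvation model based on density) continuum model of acetonitrile: a change of -1.2 kcal/mol. With 647 steps of this class counted, the same change of model shifts the barrier by -1.4 kcal/mol in the median, and by -1.7 kcal/mol to -1.0 kcal/mol in eight of ten; this step, itself counted, lies within that span. With a further step of the class in view, take 1.4 kcal/mol off the value in the conductor-like model of acetonitrile, and the result estimates that step's barrier in the SMD model of acetonitrile, the margin being 0.4 kcal/mol, the farthest that the span runs from its median; the margin is as wide as the shift scatters in the class and says nothing of a model's accuracy. This step's barrier by the rule is 15.9 kcal/mol less 1.4 kcal/mol, which is 14.5 kcal/mol; the barrier computed in the SMD model of acetonitrile is 14.7 kcal/mol, so that 0.2 kcal/mol lies between the two, inside the margin; had nothing been taken off, 1.2 kcal/mol would lie between the two.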